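`CC[CH:8]=[C:3]=O.O=[C:7]=[CH:4]Br`

Which bonds change when these two ketenes join, and what barrier does the calculation give for the step, with what allowance for a next step of its class? An ethyl group and a hydrogen sit on C8 of `CC[CH:8]=[C:3]=O`, next to the ketene carbon C3, which bears the oxygen. A bromine and a hydrogen sit on C4 of `O=[C:7]=[CH:4]Br`, next to the ketene carbon C7, which bears the other oxygen. The product as drawn is `CC[C@H:8]1[C:3](=O)[C@H:4](Br)[C:7]1=O`. The step drawn here, read from left to right, is a [2+2] cycloaddition of two ketenes to a cyclobutane-1,3-dione.

Each reactant is a chain of two carbons and one oxygen joined by two double bonds. In the ethyl-bearing ketene, C8 is double-bonded to C3, and C3 is double-bonded to its oxygen. In the bromine-bearing ketene, C4 is double-bonded to C7, and C7 is double-bonded to its oxygen. C3 and C7 carry no hydrogen and no carbon substituent. Two bonds form, and each joins the substituted end of one ketene to the oxygen-bearing carbon of the other: C8-C7 is one new bond and C3-C4 is the other. C8-C3 drops to a single bond, and C4-C7 drops to a single bond. The two carbon-oxygen double bonds are drawn on both sides of the arrow. What is new in the product is a four-membered ring of carbons, in the sequence C8, C3, C4, C7, with ketone groups at C3 and C7. C8 now bears the ethyl group and a hydrogen, C4 the bromine and a hydrogen, and each of these two atoms is drawn as a stereocentre.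

The geometries come from B3LYP-D3(BJ)/def2-SVP; the barriers, electronic energies in the gas phase, count from the separated molecules. This step's barrier reads 8.3 kcal/mol at B3LYP-D3(BJ)/def2-SVP and 10.3 kcal/mol at B3LYP-D3(BJ)/def2-TZVP, a move by +2.0 kcal/mol. Over 99 steps of the class, computed alike, that change has a median of +3.0 kcal/mol; its middle eight tenths run from +1.7 kcal/mol to +4.0 kcal/mol: this step lies inside that span. A next step of this class computed alike: its barrier at B3LYP-D3(BJ)/def2-SVP plus the class's median, give or take 1.3 kcal/mol, is what to expect at B3LYP-D3(BJ)/def2-TZVP: it held in eight of ten or more of these steps. For this step the sum is 11.3 kcal/mol and the barrier at B3LYP-D3(BJ)/def2-TZVP 10.3 kcal/mol: 1.0 kcal/mol apart, within the allowance; taken as it is, the barrier at B3LYP-D3(BJ)/def2-SVP misses that at B3LYP-D3(BJ)/def2-TZVP by 2.0 kcal/mol; this step is itself among the 99 steps counted.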